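What sits on the reacting atoms? The step as drawn is `CO[c:4]1[cH:5][cH:2]o[cH:9]1.c1coc(C[CH:6]=[O:1])n1>>CO[C:4]1=[CH:5][C@H:2]2O[C@@H:9]1[C@H:6](Cc1ncco1)[O:1]2`. In the furan ring, the methoxy group stands on C4, next to C9. C9 and C2 are the two ring carbons joined to the ring oxygen. In the other molecule, C6 is the aldehyde carbon, with O1 as its oxygen, and C6 carries a methylene group leading to the oxazole ring. Which bonds must change? C9-C6 and C2-O1 are the two bonds that form, C4-C5 rises to a double bond, and C6-O1 drops to a single bond.

As drawn, from left to right, this step is a hetero-Diels-Alder reaction of a diene with a heterodienophile.

What should such a pair of molecules do? From these structures one would expect the lone pair of the methoxy group to push electron density onto C9. The forecaster reasoned that this push should lower the barrier relative to an unsubstituted furan. The forecaster argued that the aldehyde would be a poor partner, and that its carbonyl pi bond would be costly to give up. The forecaster expected the furan ring to exact a further price on being broken up. The forecaster expected the conjugation of the enol ether in the product to return some stabilisation.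

How high, then, is the saddle point? A number needs its terms first. The setting, unless another is named: electronic energy, ωB97M-V/def2-TZVP//B3LYP-D3(BJ)/def2-SVP, the gas phase, with a barrier measured from the separated molecules. The calculation finds a barrier of 15.7 kcal/mol at ωB97M-V/def2-TZVP//B3LYP-D3(BJ)/def2-SVP in the gas phase, in electronic energy, above the separated molecules. The blind forecast of 25.0 kcal/mol for the barrier in electronic energy above the separated molecules at ωB97M-V/def2-TZVP//B3LYP-D3(BJ)/def2-SVP in the gas phase proved 9.3 kcal/mol too high.

Is that bare number all there is to ask about? Every figure that comes next belongs to the same saddle point. Zero-point energy is the vibrational energy that a molecule keeps even in its lowest state. Counting it brings a barrier of 17.9 kcal/mol at ωB97M-V/def2-TZVP//B3LYP-D3(BJ)/def2-SVP in the gas phase, in electronic energy with zero-point energy, above the separated molecules. What does enthalpy make of this saddle point? It comes to a barrier of 17.0 kcal/mol at ωB97M-V/def2-TZVP//B3LYP-D3(BJ)/def2-SVP in the gas phase, in enthalpy, above the separated molecules. Free energy is the next thing to ask about. The harmonic treatment yields a barrier of 31.6 kcal/mol at ωB97M-V/def2-TZVP//B3LYP-D3(BJ)/def2-SVP in the gas phase, in free energy (harmonic, 1 atm), above the separated molecules. Does the handling of the low modes matter? Treated after Grimme, they give a barrier of 32.2 kcal/mol at ωB97M-V/def2-TZVP//B3LYP-D3(BJ)/def2-SVP in the gas phase, in free energy (low modes after Grimme, 1 atm), above the separated molecules. That leaves the standard state. Its change brings a barrier of 29.7 kcal/mol at ωB97M-V/def2-TZVP//B3LYP-D3(BJ)/def2-SVP in the gas phase, in free energy (harmonic, 1 M), above the separated molecules. The low-mode treatment in that state gives a barrier of 30.3 kcal/mol at ωB97M-V/def2-TZVP//B3LYP-D3(BJ)/def2-SVP in the gas phase, in free energy (low modes after Grimme, 1 M), above the separated molecules.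

Where does the step lead once the saddle point is passed, and from which reference is the answer counted? The path shows a reaction energy of 6.9 kcal/mol at B3LYP-D3(BJ)/def2-SVP in the gas phase, in electronic energy, between the minima at the two ends of the path. The same path also has a reaction energy of 0.7 kcal/mol at ωB97M-V/def2-TZVP//B3LYP-D3(BJ)/def2-SVP in the gas phase, in electronic energy, between the minima at the two ends of the path. The step also carries a reaction energy of -7.2 kcal/mol at ωB97M-V/def2-TZVP//B3LYP-D3(BJ)/def2-SVP in the gas phase, in electronic energy, between the separate, relaxed molecules of the two sides. The blind forecast of -7.0 kcal/mol for the reaction energy in electronic energy between the separate, relaxed molecules of the two sides at ωB97M-V/def2-TZVP//B3LYP-D3(BJ)/def2-SVP in the gas phase proved 0.2 kcal/mol too high, which counts as a hit.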